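In `CC[CH:9]=[C:2]=O` the carbon C9 carries an ethyl group and a hydrogen, and its neighbour C2 is the middle atom of the cumulated unit, doubly bonded to oxygen as well. In `C1C[CH:7]=[CH:5]1` the atoms C5 and C7 share the double bond of a four-membered ring, each flanked by a methylene group. In the product `CC[C@@H:9]1[C:2](=O)[C@H:5]2CC[C@@H:7]12` C2-C5 and C9-C7 are new bonds, so a second four-membered ring is fused onto the one already there, with the carbonyl group kept on C2.

The forecaster reasoned that C2 takes up density from the ring's double bond. It reasoned that the ethyl group on C9 should make the climb somewhat harder than for the unsubstituted parent. The ring alkene was expected to be a readier partner than an open-chain one, because bending its carbons should cost less. With these two effects opposed, the forecaster expected a barrier in the middle of the range for additions of this kind. For the reaction energy the forecaster argued that trading two pi bonds for two sigma bonds should release much energy, and that the newly fused ring should take part of it back.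

A convention comes before any energy: the level is ωB97M-V/def2-TZVP//B3LYP-D3(BJ)/def2-SVP in the gas phase and the energies are given in electronic energy, unless something else is named; a barrier is counted from the separated molecules. For this saddle point the calculation finds a 25.2 kcal/mol barrier in electronic energy above the separated molecules at ωB97M-V/def2-TZVP//B3LYP-D3(BJ)/def2-SVP in the gas phase. The blind forecast of 27.0 kcal/mol for the barrier in electronic energy above the separated molecules at ωB97M-V/def2-TZVP//B3LYP-D3(BJ)/def2-SVP in the gas phase came out 1.8 kcal/mol too high, which counts as a hit. Across the whole step the computed balance is a reaction energy in electronic energy between the separate, relaxed molecules of the two sides at ωB97M-V/def2-TZVP//B3LYP-D3(BJ)/def2-SVP in the gas phase that comes to -32.2 kcal/mol. On that balance, the blind forecast of -38.0 kcal/mol for the reaction energy in electronic energy between the separate, relaxed molecules of the two sides at ωB97M-V/def2-TZVP//B3LYP-D3(BJ)/def2-SVP in the gas phase came out 5.8 kcal/mol too low.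

The same saddle point carries other numbers as well. The two partners can form a complex, and with that starting point the climb is a 28.5 kcal/mol barrier in electronic energy above the complex of the two partners at ωB97M-V/def2-TZVP//B3LYP-D3(BJ)/def2-SVP in the gas phase. With the geometries unchanged and only the level varied, the barrier in electronic energy above the separated molecules in the gas phase, always with the saddle point and the minima on both sides as optimised at B3LYP-D3(BJ)/def2-SVP, comes to 19.8 kcal/mol at B3LYP-D3(BJ)/def2-SVP, 22.8 kcal/mol at M06-2X/6-31G(d), 25.0 kcal/mol at ωB97X-D/def2-TZVP and 25.2 kcal/mol at ωB97M-V/def2-TZVP. Against the geometry's own level, going from B3LYP-D3(BJ)/def2-SVP to M06-2X/6-31G(d)//B3LYP-D3(BJ)/def2-SVP, in electronic energy in the gas phase, raises the barrier, counted from the separated molecules, by 3.0 kcal/mol, and going from B3LYP-D3(BJ)/def2-SVP to ωB97X-D/def2-TZVP//B3LYP-D3(BJ)/def2-SVP, in electronic energy in the gas phase, raises the barrier, counted from the separated molecules, by 5.2 kcal/mol. The medium is the remaining variable. For toluene, going from the gas phase to a conductor-like polarizable continuum model of toluene at B3LYP-D3(BJ)/def2-SVP, in electronic energy, lowers the barrier, counted from the separated molecules, by 2.0 kcal/mol, and going from the gas phase to the SMD (solvation model based on density) continuum model of toluene at B3LYP-D3(BJ)/def2-SVP, in electronic energy, lowers the barrier, counted from the separated molecules, by 1.4 kcal/mol. For acetonitrile, going from the gas phase to a conductor-like polarizable continuum model of acetonitrile at B3LYP-D3(BJ)/def2-SVP, in electronic energy, lowers the barrier, counted from the separated molecules, by 3.9 kcal/mol, and going from the gas phase to the SMD (solvation model based on density) continuum model of acetonitrile at B3LYP-D3(BJ)/def2-SVP, in electronic energy, lowers the barrier, counted from the separated molecules, by 3.5 kcal/mol.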